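The bonds to be made and broken, named by their atom labels, come straight from the reaction as drawn: `C[SiH:6](C)[CH2:7][C:4](c1cccc([N+](=O)[O-])c1)=[O:8]>>C[SiH:6](C)[O:8][C:4](c1cccc([N+](=O)[O-])c1)=[CH2:7]`. As drawn, from left to right, this step is a 1,3-shift of a silyl group from carbon to oxygen.

Which bonds are they? Si6-O8 forms and Si6-C7 breaks. Two further bonds change their drawn order: C7-C4 rises to a double bond, and C4-O8 drops to a single bond. All of these changes lie among the atoms Si6, C7, C4 and O8.

What is the starting molecule? It is a ketone. C4 is the carbonyl carbon, doubly bonded to O8 and singly bonded to C7 and to a benzene ring. That ring carries a nitro group meta to the position that holds C4. The nitro group is drawn with a positive nitrogen and a negative oxygen, and the molecule as a whole is neutral.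

What sits at the other two reacting atoms? C7 is a methylene carbon: it bears two hydrogens and is joined to C4 and Si6. Si6 bears two methyl groups and one hydrogen, and its fourth bond goes to C7.

What is new in the product? It is a silyl enol ether. O8 now bridges C4 and Si6, and C7 is a terminal methylene end, doubly bonded to C4 and free of silicon.

Which parts lie outside the change? The benzene ring with its nitro group stays on C4, and the two methyl groups and the hydrogen stay on Si6.

The geometries come from B3LYP-D3(BJ)/def2-SVP; the barriers, electronic energies in the gas phase, count from the reactant at its lowest located minimum. From M06-2X/def2-TZVP to ωB97M-V/def2-TZVP this step's barrier goes from 31.3 kcal/mol to 30.9 kcal/mol: by -0.4 kcal/mol. Among the 118 steps of its class computed alike the median move is -0.6 kcal/mol; between -0.9 kcal/mol and -0.4 kcal/mol lie eight of ten: this step lies at the upper edge of that span. For a next step of this class computed alike: add the class's median to the barrier at M06-2X/def2-TZVP and allow for 0.3 kcal/mol: in eight of ten or more of these steps the sum lay that near the barrier at ωB97M-V/def2-TZVP. For this step too the sum came within the allowance: 30.7 kcal/mol, 0.2 kcal/mol from its barrier at ωB97M-V/def2-TZVP; without the median added the miss is 0.4 kcal/mol; this step is itself among the 118 steps counted.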